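The bonds to be made in `C[Si](C)(C)[N:8]=[N+:4]=[N-:5].O=C[CH:6]=[CH2:7]>>C[Si](C)(C)[N:8]1[N:4]=[N:5][C@H:6](C=O)[CH2:7]1` are N8-C7 and N5-C6, while N8-N4 and C7-C6 each drops to a single bond; no pair of atoms comes apart. As drawn, from left to right, this step is a 1,3-dipolar cycloaddition of an azide to an alkene.

The left side holds two molecules. The azide `C[Si](C)(C)[N:8]=[N+:4]=[N-:5]` is trimethylsilyl azide: a silicon atom with three methyl groups is bonded to N8, and the chain of three nitrogens runs N8, N4, N5, with a formal positive charge on the middle atom N4 and a formal negative charge on the terminal atom N5. The alkene `[CH2:7]=[CH:6]C=O` is acrolein: C7 is a methylene end, and C6 carries one hydrogen and the aldehyde group. The right side holds one molecule, `C[Si](C)(C)[N:8]1[CH2:7][C@@H:6](C=O)[N:5]=[N:4]1`, with a five-membered ring made up of N8, N4, N5, C6 and C7: three nitrogens in a row and two carbons. This product carries no formal charge, and N4 and N5 are joined by a double bond in its ring. The trimethylsilyl group stands on N8, which is also bonded to the methylene carbon C7. The aldehyde group stands on C6, a stereocentre drawn with one defined configuration.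

Both levels are run on one set of geometries, from B3LYP-D3(BJ)/def2-SVP; by reaction energy is meant the difference between the separate, relaxed molecules of the two sides; all energies are electronic energies in the gas phase. This step's reaction energy reads -18.5 kcal/mol at B3LYP-D3(BJ)/def2-SVP and -11.5 kcal/mol at B3LYP-D3(BJ)/def2-TZVP; the shift is +7.0 kcal/mol. Within the class, over 636 counted steps, the median shift is +6.8 kcal/mol and eight of ten fall between +6.1 kcal/mol and +8.1 kcal/mol; this step is among those counted and lies inside that span. As to a further step of the class, the estimate of the reaction energy at B3LYP-D3(BJ)/def2-TZVP is the value at B3LYP-D3(BJ)/def2-SVP plus 6.8 kcal/mol, with a margin of 1.3 kcal/mol, as far as that span reaches from the median; the margin is on the shift between the two levels alone, not on how accurate either level is. Applied to this step, the rule turns -18.5 kcal/mol into -11.7 kcal/mol (plus 6.8 kcal/mol); the calculation at B3LYP-D3(BJ)/def2-TZVP has -11.5 kcal/mol; 0.2 kcal/mol apart, inside the margin. This step's reaction energy is better taken from ωB97M-V/def2-TZVP, which on the same geometries gives -21.2 kcal/mol.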